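Take the drawing at its word: `C/[CH:2]=[N+:1]1\CCC(=O)[N-:4]1.C[N:9]=[CH2:8]>>C[C@H:2]1[N:1]2CCC(=O)[N:4]2[CH2:8][N:9]1C`. On the left stands `C/[CH:2]=[N+:1]1\CCC(=O)[N-:4]1`, which holds a five-membered ring with a carbonyl group in it. Two nitrogens sit side by side in that ring. N1 carries the formal positive charge and N4 the formal negative charge. The carbonyl carbon is bonded directly to N4, and two methylene groups link that carbon round to N1. Outside the ring, N1 is double-bonded to C2, and C2 bears one methyl group and one hydrogen. The partner, `[CH2:8]=[N:9]C`, has a methylene end, C8, double-bonded to N9, and N9 bears a methyl group.

The step drawn here, read from left to right, is a 1,3-dipolar cycloaddition of an azomethine imine to an imine.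

Read across the arrow, and two bonds form: C2-N9 and N4-C8. C2-N1 drops to a single bond, and N9-C8 drops to a single bond. The product as drawn, `C[C@@H:2]1[N:9](C)[CH2:8][N:4]2C(=O)CC[N:1]12`, holds two five-membered rings that share the bond between their two nitrogens. C2 ends up bonded to N1, N9, its methyl group and its hydrogen; C8 ends up between N4 and N9. That much the drawing vouches for. Everything beyond it has to come from the calculation, and a sceptic will want to know the terms.

The setting, unless another is named: electronic energy, B3LYP-D3(BJ)/def2-SVP, the gas phase, with a barrier measured from the complex of the two partners. Bond orders are Wiberg bond orders in the IAO basis and charges are IAO charges.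

Where does the transition state lie? The transition state is reached at 46% of the stretch of the path in which the bonds change. And what do C2-N9 and N4-C8 look like at that spot? 46% of the way along the stretch of the path in which the bonds change, the electronic energy at B3LYP-D3(BJ)/def2-SVP in the gas phase lies 9.4 kcal/mol above the complex of the two partners; C2-N9 measures 1.97 Å (bond order 0.44), N4-C8 measures 2.17 Å (0.33). Is that height really the barrier of the step? The calculation gives a barrier of 9.4 kcal/mol at B3LYP-D3(BJ)/def2-SVP in the gas phase, in electronic energy, above the complex of the two partners. Beside it stands a barrier of 11.6 kcal/mol at ωB97M-V/def2-TZVP//B3LYP-D3(BJ)/def2-SVP in the gas phase, in electronic energy, above the complex of the two partners.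

How far have the bond changes come at the transition state? Judged by how far the bond changes have come at the transition state, 37% on average (under 40% early, over 60% late), the transition state is early; the per cent of the stretch says where it lies on the way, which is another measure. Along the path the bonds change in one stage. The transition state has the endo shape: the methyl group on N9, the partner imine's nitrogen, points to the side of the dipole's middle atom, N1.

Now back to C2 and N9, and to N4 and C8. On the far side of the saddle point, what length and what bond order do C2-N9 and N4-C8 have? 99% of the way along the stretch of the path in which the bonds change, the electronic energy at B3LYP-D3(BJ)/def2-SVP in the gas phase lies 15.6 kcal/mol below the complex of the two partners; C2-N9 measures 1.48 Å (bond order 0.96), N4-C8 measures 1.57 Å (0.88). The path goes on beyond the point at 99% of that stretch: the energy there is still 8.1 kcal/mol above the minimum at the product end of the path. The step as a whole carries a -23.7 kcal/mol reaction energy at B3LYP-D3(BJ)/def2-SVP in the gas phase, in electronic energy, between the minima at the two ends of the path.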